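A: First look at the structures: `C/[C:7](O)=[C:4](/O)[C:3](C)(C)[OH:2]>>C[C:7](O)([OH:2])[C:4](O)=[C:3](C)C`. The forecaster thought of a hydroxyl group shifting across an allylic framework. As drawn, C7 carries a methyl group and a hydroxyl group, C4 carries a hydroxyl group, and C3 carries two methyl groups beside O2. O2 leaves C3 and binds C7, C4-C7 drops to a single bond, and C3-C4 rises to a double bond.

B: What kind of passage did it picture for that move?

A: The forecaster pictured O2 bridging the three-carbon unit. It reasoned that no well-stabilised cyclic arrangement would be open to a heteroatom migrating this way. The forecaster expected substantial charge separation there, with cationic character on the chain and negative character on the oxygen.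

B: And the substituents?

A: The forecaster argued that the hydroxyl groups on C7 and C4 would stabilise the cation-like chain, though it was probably mistaken about the one on C4, since an allyl cation carries its charge on the end carbons rather than the middle one. It reasoned that the two methyl groups on C3 would help at the carbon being vacated.

B: Enough to make the step cheap?

A: The forecaster judged that this help would lower the cost against an unsubstituted shift, but that the bridged geometry and the weakening of a strong carbon-oxygen bond would remain. It expected a costly step all the same.

B: What about the two bonds and the transition state?

A: The forecaster reasoned that tertiary C3 would give up oxygen more readily than C7 would take it up. It expected the breaking bond to be stretched further than the forming bond. It concluded that the transition state would be central.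

B: So to the numbers. On what footing do the energies stand?

A: Unless something else is named, an energy here is an electronic energy at M06-2X/def2-TZVP on geometries from B3LYP-D3(BJ)/def2-SVP in the gas phase, and a barrier is counted from the minimum at the reactant end of the path.

B: How high is the climb for this shift?

A: The calculation gives a 70.3 kcal/mol barrier in electronic energy above the minimum at the reactant end of the path at M06-2X/def2-TZVP//B3LYP-D3(BJ)/def2-SVP in the gas phase. The blind forecast of 40.0 kcal/mol for the barrier in electronic energy above the minimum at the reactant end of the path at M06-2X/def2-TZVP//B3LYP-D3(BJ)/def2-SVP in the gas phase came out 30.3 kcal/mol too low.

B: And the balance of the whole shift?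

A: For that there is a reaction energy in electronic energy between the minima at the two ends of the path at M06-2X/def2-TZVP//B3LYP-D3(BJ)/def2-SVP in the gas phase that comes to -5.5 kcal/mol.

B: Now the geometry. What happens to C3-O2, the bond that breaks?

A: The path runs from C3-O2 at 1.42 Å at the reactant end of the path to C3-O2 at 2.31 Å at the transition state. The forecast of 2.15 Å for C3-O2 came out 0.16 Å too short.

B: And C7-O2, the bond that forms?

A: The path ends with C7-O2 at 1.40 Å at the product end of the path, and its saddle point has C7-O2 at 2.28 Å at the transition state. The forecast of 2.05 Å for C7-O2 came out 0.23 Å too short.

B: Which measure comes next, beyond lengths?

A: By bond order is meant the Wiberg bond order in the IAO basis, by charge the IAO charge, at B3LYP-D3(BJ)/def2-SVP. The saddle point carries a C7-O2 bond order of 0.28 at the transition state and a C3-O2 bond order of 0.29.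

B: And the carbon chain between C3 and C7?

A: There the structure shows a C4-C7 bond order of 1.32 and a C3-C4 bond order of 1.38.

B: How far has each oxygen bond come?

A: C7-O2 has made 28% of its change in bond order, and C3-O2 has made 70% of its change in bond order. At the transition state, C3-O2 is further along than C7-O2. On average the two forming and breaking bonds stand at 49% of their change in bond order at the transition state.

B: Is there any intermediate on the way?

A: The path has a single stage.

B: And the look of the transition state?

A: The blind forecast that the transition state would be central holds: the saddle point is central.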